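Which groups sit on or next to the reacting atoms? The step as drawn runs `C[Si](C)(C)[CH:2]=[N+:1]=[N-:7].C[C:5]#[C:6]C=O>>C[Si](C)(C)[C@@H:2]1[N:1]=[N:7][C:6](C=O)=[C:5]1C`. As drawn, from left to right, this step is a 1,3-dipolar cycloaddition of a diazo compound to an alkyne.

What does each molecule bring? The diazo compound `C[Si](C)(C)[CH:2]=[N+:1]=[N-:7]` carries a trimethylsilyl group and one hydrogen on C2, which is double-bonded to N1. N1 bears the formal positive charge and the terminal N7 the formal negative one. The alkyne `C[C:5]#[C:6]C=O` carries a methyl group on C5 and a formyl group on C6.

Which atoms meet? The new bond C2-C5 joins the silyl-bearing carbon to the methyl-bearing alkyne carbon. The new bond N7-C6 joins the terminal nitrogen to the formyl-bearing carbon.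

What becomes of the multiple bonds at these atoms? C2-N1 drops to a single bond. C5-C6, triple in the alkyne, is a double bond in the product.

What is the product? The molecule `C[C:5]1=[C:6](C=O)[N:7]=[N:1][C@H:2]1[Si](C)(C)C` holds a ring of five atoms in the order C2, N1, N7, C6, C5, and it carries no formal charge. C2 is a drawn stereocentre, with the trimethylsilyl group and the hydrogen as its two substituents outside the ring.

Nothing was optimised in a solvent model: the gas-phase geometries are kept, and the energy in such a model is computed on them as they are; the zero of every barrier is the separated molecules; the level is B3LYP-D3(BJ)/def2-SVP throughout, and the kind of energy is electronic. For this step a barrier of 9.1 kcal/mol in the gas phase stands beside one of 8.3 kcal/mol in a conductor-like polarizable continuum model of toluene; that makes a shift of -0.8 kcal/mol. Taking the 739 counted steps of the class together, the median shift of the barrier is +1.0 kcal/mol; eight of ten lie between +0.1 kcal/mol and +1.7 kcal/mol; this step, itself counted, lies below that span. With a further step of the class in view, the estimate of the barrier in the conductor-like model of toluene is the value in the gas phase plus 1.0 kcal/mol; the margin that goes with the estimate is 0.9 kcal/mol, the span's greatest distance from the median; the margin takes up the spread of the shift: how near a continuum model comes to a real solvent is another matter; more than half of the median shift is margin here (0.9 kcal/mol of 1.0 kcal/mol): the direction carries to a further step, the size much less so. For the step at hand, 9.1 kcal/mol plus 1.0 kcal/mol gives 10.1 kcal/mol, and the calculation in the conductor-like model of toluene has 8.3 kcal/mol, a distance of 1.8 kcal/mol, outside the margin; had nothing been added, only 0.8 kcal/mol would lie between the two: this step is served better without the rule.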